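The open chain `C/[CH:1]=[CH:5]/[CH:3]=[CH:8]/Cl` carries a methyl group on C1 and a chlorine atom on C8, the two ends of its pair of double bonds, C1-C5 and C3-C8. C5 and C3, next to those ends, bear only hydrogen. In the partner `COC[CH:4]=[O:2]`, C4 bears a hydrogen and a methoxymethyl group and is double-bonded to the oxygen O2.

What has to change to reach `COC[C@H:4]1[O:2][C@@H:8](Cl)[CH:3]=[CH:5][C@H:1]1C`? Two bonds form, C1-C4 and C8-O2, and a ring of six atoms closes: O2, C4, C1, C5, C3 and C8. C1-C5, C3-C8 and C4-O2 each drop to a single bond, and C5-C3 rises to a double bond. The methyl group stays on C1, the chlorine atom on C8 and the methoxymethyl group on C4.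

As drawn, from left to right, this step is a hetero-Diels-Alder reaction of a diene with a heterodienophile.

What stands between these structures? The calculation locates a saddle point at which the reacting atoms form a ring of six atoms, and its shape is endo. That saddle point and the minima on both sides were optimised at B3LYP-D3(BJ)/def2-SVP, and each of the other levels named below is a single point on those geometries.

A barrier belongs to a level, and that leaves questions open. What does a change of level do to this barrier? How high is the barrier at each level? And what reaction energy goes with each? Energies are given in electronic energy at B3LYP-D3(BJ)/def2-SVP in the gas phase, unless something else is named, and a barrier is counted from the separated molecules.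

Take the change of basis set on its own: going from B3LYP-D3(BJ)/def2-SVP to B3LYP-D3(BJ)/def2-TZVP//B3LYP-D3(BJ)/def2-SVP, in electronic energy in the gas phase, raises the barrier, counted from the separated molecules, by 3.7 kcal/mol. A change of functional and basis set at once comes next: going from B3LYP-D3(BJ)/def2-SVP to M06-2X/def2-TZVP//B3LYP-D3(BJ)/def2-SVP, in electronic energy in the gas phase, raises the barrier, counted from the separated molecules, by 5.2 kcal/mol.

With the shifts settled, how high is the barrier itself? In the calculation, with the saddle point and the minima on both sides kept as optimised at B3LYP-D3(BJ)/def2-SVP, the barrier in electronic energy above the separated molecules in the gas phase comes to 19.1 kcal/mol at B3LYP-D3(BJ)/def2-SVP, 22.8 kcal/mol at B3LYP-D3(BJ)/def2-TZVP and 24.3 kcal/mol at M06-2X/def2-TZVP.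

What about the two ends of the step, the separate starting molecules and the ring? The passage from the open chain and its partner to the ring carries a -30.1 kcal/mol reaction energy in electronic energy between the separate, relaxed molecules of the two sides at B3LYP-D3(BJ)/def2-SVP in the gas phase. In the same order of levels, next stands a -21.9 kcal/mol reaction energy in electronic energy between the separate, relaxed molecules of the two sides at B3LYP-D3(BJ)/def2-TZVP//B3LYP-D3(BJ)/def2-SVP in the gas phase. The third entry is a -29.6 kcal/mol reaction energy in electronic energy between the separate, relaxed molecules of the two sides at M06-2X/def2-TZVP//B3LYP-D3(BJ)/def2-SVP in the gas phase.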